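`CC(C)[C:7]([C:6]1=[C:3]([CH3:9])CCC1)=[O:8]>>CC(C)/[C:7](=[C:6]1\CCC[C:3]1=[CH2:9])[OH:8]`

`Brc1ccc([C:7]([C:6]2=[C:3]([CH3:9])CCC2)=[O:8])cc1>>Brc1ccc(/[C:7](=[C:6]2\CCC[C:3]2=[CH2:9])[OH:8])cc1`

The pair shown is made of two reactions of a single class: each time, from left to right as drawn, a [1,5] sigmatropic shift of hydrogen from a methyl group, cis to the carbonyl group, to the oxygen of an enone or enal, giving a dienol.

The single change between the two structures is the group on C7: an isopropyl group in the isopropyl member, a 4-bromophenyl group in the 4-bromophenyl member. The left-hand side of each reaction is an enone built on a five-membered carbon ring. In that ring C3 and C6 are joined by a double bond. C3 carries the methyl carbon C9, which holds H9, and C6 carries the carbonyl carbon C7, doubly bonded to O8. The right-hand side of each reaction is a dienol with a hydroxyl group on C7. The H9-O8 bond is new on that side, and the H9-C9 bond is gone. C9-C3 rises to a double bond, and C6-C7 rises to a double bond as well. C3-C6 drops to a single bond, and C7-O8 drops to a single bond too. On the left-hand side the changed group is bonded directly to C7, an atom whose bonds change. On the right-hand side it is bonded to that same atom, now the hydroxyl-bearing end of the C6-C7 double bond. In the 4-bromophenyl member, the ring carbon bonded to C7 stands next to an atom whose bonds change, and the bromine stands further off, on the ring position opposite that carbon. In the isopropyl member, the central carbon of the group is bonded to C7, and its two methyl carbons stand further off.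

One definition serves both members: right-hand side less left-hand side, taken between the reactant and the product, each at its lowest located minimum; reaction energies are ranked with their signs, the more negative being the lower, and not ranked at 1.0 kcal/mol or less apart; only the medium changes; the reaction energies stay electronic and at B3LYP-D3(BJ)/def2-SVP; structures are not part of the comparison: reactants and products are the gas-phase ones in both media.

In the gas phase the reaction energy of the isopropyl member is 13.4 kcal/mol and that of the 4-bromophenyl member 12.3 kcal/mol: the 4-bromophenyl member is lower in reaction energy by 1.1 kcal/mol.

In a conductor-like polarizable continuum model of acetonitrile, 14.6 kcal/mol is computed as the reaction energy of the isopropyl member, 13.4 kcal/mol as that of the 4-bromophenyl member: the 4-bromophenyl member is lower in reaction energy by 1.2 kcal/mol.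

The difference, the 4-bromophenyl member's reaction energy less the isopropyl member's, is what a formal exchange would cost or give: the 4-bromophenyl member's reaction forwards together with the isopropyl member's backwards.

From the gas phase to the conductor-like model of acetonitrile, +1.2 kcal/mol is the shift of the isopropyl member's reaction energy and +1.1 kcal/mol that of the 4-bromophenyl member's; that takes the difference from -1.1 kcal/mol to -1.2 kcal/mol: a change of 0.1 kcal/mol.

For 148 counted pairs from 120 reactions of the class, a reaction energy shifts by 1.1 kcal/mol in the median, a difference by 0.3 kcal/mol (sizes only); eight in ten differences change by 0.7 kcal/mol at most; of 89 pairs with a lower member in the gas phase, that member is still the lower in the conductor-like model of acetonitrile in 85, the other one in none, and the call is too close in 4; the pairs counted for the class include this pair.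

Looking ahead to the next pair of this class, carry the difference in the gas phase over unchanged; eight times out of ten the difference in the conductor-like model of acetonitrile lies within 0.7 kcal/mol of that; the lower member stays the lower in 85 of 89 pairs that can be ranked; single reaction energies are shifted at least twice as much, 1.1 kcal/mol against 0.3 kcal/mol in the median; agreement between the two settings is counted; the accuracy of the continuum model is a separate matter.

Carried over unchanged, this pair's difference would be off by 0.1 kcal/mol, within the 0.7 kcal/mol allowed; and the 4-bromophenyl member keeps the lower reaction energy from the gas phase to the conductor-like model of acetonitrile.

How often such an estimate holds was counted on some computed cases of the class; for further cases it may hold less often.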